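`[Rh+2:2]<-1<-2<-3<-4(<-[n:1]5c6c(COC6(C)C)c(nc5-c5[cH:6][nH]nc5)Nc5c6ccccc6[nH]c5)([O:3]C(C(C)(C)C)=[O:5])<-[cH]5[cH]4[cH]1[cH-]3[cH]52`

The ring nitrogen N1 and the carboxylate oxygen O3 sit next to the metal Rh2, and the pyrazole ring carrying C6 hangs off the same ligand as N1. Here is the step, for your notes:

`[Rh+2:2]<-1<-2<-3<-4(<-[n:1]5c6c(COC6(C)C)c(nc5-c5[cH:6][nH]nc5)Nc5c6ccccc6[nH]c5)([O:3]C(C(C)(C)C)=[O:5])<-[cH]5[cH]4[cH]1[cH-]3[cH]52>>[Rh+2:2]<-1<-2<-3<-45(<-[cH]6[cH]4[cH-]1[cH]3[cH]26)(<-[O:3]=C([OH:5])C(C)(C)C)<-[n:1]1c2C(OCc2c(Nc2c[nH]c3ccccc23)nc1-c1cn[nH][c:6]51)(C)C`

What happens here is a metalation of an aromatic carbon by rhodium, with the proton passed to a bound carboxylate. An arrow in the drawing marks a ligand atom that lends electrons to the metal, and arrows from neighbouring carbons stand for one side-on hold. Behind both geometries and energies stands OrbMol v2 (a neural network potential). The ligands on Rh2 at the start include cyclopentadienyl and pivalate. At the start C6 touches Rh2, although the drawing gives no bond. In the drawing Rh2-C6 and H6-O5 form while C6-H6 breaks. At the end the acid stays on Rh2 through O3, the moved hydrogen sits on O5, and N1 and C6 hold the metal in a chelate ring. The complex is a cation with one charge, computed without a counterion. Opening the carboxylate chelate comes before this step and is not in the barrier.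

The forecaster saw the kind of step, the drawing and a short note on the start, and no number. It judged the cationic metal electron-poor, and it took the bare ring as leaving that metal more electrophilic and less crowded than a permethylated ring would. The alkyl group of the pivalate, it reasoned, made the free oxygen O5 a fairly strong base, ready to take H6. Because the start looked pre-organised, it held that much of the cost of bringing the bond to the metal was already paid and that the barrier stayed modest, and the relatively acidic azole carbon-hydrogen bond pushed that barrier down further, even with the rigid biaryl having to twist towards planarity. It then weighed the strong metal-aryl bond and the acid kept on through its carbonyl oxygen against the lost metal-carboxylate interaction in a gas-phase cation, and it settled on a mildly downhill step. It placed the saddle point fairly central to slightly early in proton transfer, with the bond from Rh2 to C6 already nearly formed.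

Now the calculation. OrbMol v2 approximates ωB97M-V/def2-TZVPD; a small network taught at this level on similar steps corrected its electronic energies. Zero-point energy is not part of the electronic energies, while a hydrogen moves in this step. Gas-phase electronic energy is meant, counted from the starting minimum. It found a saddle point 10.0 kcal/mol above the start. The barrier rests on a single initial conformer. The forecast of 10.0 kcal/mol for the barrier met the computed value. Counted from the start, the final form is 7.4 kcal/mol lower. On the end minus the start the forecaster offered -5.0 kcal/mol, which is 2.4 kcal/mol too high.

The geometry comes next. At the transition state Rh2-C6 measures 2.21 Å; it is 2.50 Å at the start and 2.00 Å at the end. The guess of 2.20 Å for Rh2-C6 in the transition state came out 0.01 Å too short. Both ligand atoms stay on the metal throughout. Rh2-N1 reads 2.13 Å at the transition state, against 2.12 Å at the start and 2.18 Å at the end. At the saddle point Rh2-O3 reads 2.07 Å; it is 2.04 Å at the start and 2.13 Å at the end. At the transition state the angle N1-Rh2-C6 is 78°, at the end 78°. At the saddle point the angle O3-Rh2-C6 comes to 96°. The moving hydrogen travels between C6 and O5. The angle C6-H6-O5 is 176° in the transition state. H6-O5 passes from 1.34 Å in the transition state to 0.98 Å at the end. At the start C6-H6 is 1.08 Å, at the saddle point 1.29 Å. The guess for C6-H6 in the transition structure, 1.32 Å, lay 0.03 Å too long.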